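Let us begin with nothing on the board but the structures, and with the first thought they bring: `CC(=O)[N-:4][N+:1](C)=[CH2:8].CCOC[C:9]#[CH:3]>>CCOC[C:9]1=[CH:3][N:4](C(C)=O)[N:1](C)[CH2:8]1`.

As drawn, from left to right, this step is a 1,3-dipolar cycloaddition of an azomethine imine to an alkyne.

Partner A is `[CH2:8]=[N+:1](C)[N-:4]C(C)=O`, which bears N1, N4 and C8, and partner B is `[CH:3]#[C:9]COCC`, which bears C3 and C9.

We read the drawing slowly. In partner A the methylene carbon C8 is double-bonded to N1, which carries a formal plus charge and a methyl group. N1 is joined to N4, which carries a formal minus charge and the acetyl group. In partner B the triple bond runs between C3, the terminal carbon with its hydrogen, and C9, which carries the ethoxymethyl group. Two new bonds are drawn, C8-C9 and N4-C3. C8-N1 drops to a single bond, and C9-C3 ends up as the double bond of the product. The product `CCOCC1=CN(C(C)=O)N(C)C1` has a five-membered ring that holds both nitrogens.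

From these structures alone, what should we look for? The forecaster reasoned that the ethoxymethyl group would do little for the alkyne. It judged the alkyne to be an ordinary and rather poor partner for the dipole. It expected the barrier to suffer for that. The forecaster reasoned that the acetyl group would draw electron density from N4. It mistook C8 for the more nucleophilic end of the dipole, which in an azomethine imine is the terminal nitrogen, here N4. The forecaster expected C8-C9 to be the shorter of the two new bonds at the transition state. The forecaster expected N4-C3 to stand longer, with its supposedly less nucleophilic nitrogen. It reasoned that this unevenness would move the transition state toward the middle of the path. It concluded that the transition state would be central.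

Now we turn to the calculation. It locates a saddle point with a single imaginary frequency of 292i cm-1, and the path runs in one stage. Let us take the contacts one at a time. For the carbon-carbon contact the optimised structure has a C8-C9 distance of 2.31 Å at the transition state, and the forecast of 2.20 Å for C8-C9 was 0.11 Å too short, which counts as a hit. The nitrogen-carbon contact comes next, and there we read an N4-C3 distance of 2.27 Å; the forecast of 2.50 Å for N4-C3 was 0.23 Å too long. For scale, the path ends with a C8-C9 distance of 1.51 Å at the product end of the path and an N4-C3 distance of 1.40 Å. The motion through the saddle point deserves a look too. C8-C9 makes up 71% of the stretching of the two forming bonds in the imaginary mode, and N4-C3 makes up 29% of the stretching of the two forming bonds in the imaginary mode.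

We need a convention next: the charges are IAO charges and the bond orders are of Wiberg's kind, in the IAO basis, at B3LYP-D3(BJ)/def2-SVP. With that in hand we look at the bonds in the making. The bond order of C8-C9 at the transition state, 0.26, and that of N4-C3, 0.25, are about the same. The two drawn multiple bonds of the partners show a bond order of 1.46 for C8-N1 at the transition state and a bond order of 2.55 for C9-C3. Counted along the whole path, C8-C9 stands at 26% of its change in bond order, and N4-C3 stands at 21% of its change in bond order. On average the two forming bonds stand at 24% of their change in bond order, and C8-C9 and N4-C3 are about equally far along at the transition state. Where does that leave the saddle point on the path as a whole? The blind forecast that the transition state would be central does not hold: the transition state is early. Charge crosses between the two molecules as well: partner A has given up 0.05 e of charge at the transition state, and partner B has taken up 0.05 e of charge at the transition state.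

That brings us to energies, and we fix their convention on the board. Unless something else is named, barriers are counted from the separated molecules and given in electronic energy, in the gas phase, at ωB97M-V/def2-TZVP//B3LYP-D3(BJ)/def2-SVP. Reshaping each partner for the saddle point has its price. The electronic distortion energy of partner A at B3LYP-D3(BJ)/def2-SVP in the gas phase, 11.9 kcal/mol, is larger than that of partner B, 8.2 kcal/mol. The two distorted partners then meet, and for that encounter the calculation has an electronic interaction energy of -12.1 kcal/mol between the two distorted partners at the transition state at B3LYP-D3(BJ)/def2-SVP in the gas phase. Across the arrow, from one side to the other, we write down a reaction energy of -65.0 kcal/mol between the separate, relaxed molecules of the two sides, in electronic energy at ωB97M-V/def2-TZVP//B3LYP-D3(BJ)/def2-SVP in the gas phase. We have kept the height of the climb for the end of the board. One set of structures, the saddle point and the minima on both sides as optimised at B3LYP-D3(BJ)/def2-SVP, gives a barrier in electronic energy above the separated molecules in the gas phase of 7.9 kcal/mol at B3LYP-D3(BJ)/def2-SVP, 12.1 kcal/mol at M06-2X/6-311+G(d,p), 9.9 kcal/mol at PBE0-D3(BJ)/def2-TZVP, 10.8 kcal/mol at ωB97X-D/def2-SVP and 13.1 kcal/mol at ωB97M-V/def2-TZVP. The blind forecast of 24.0 kcal/mol for the barrier in electronic energy above the separated molecules at ωB97M-V/def2-TZVP//B3LYP-D3(BJ)/def2-SVP in the gas phase was 10.9 kcal/mol too high.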